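`CC(=O)[CH:5]=[N+:7]=[N-:3].C[N:8]=[CH2:9]`

Five reacting atoms, C5, N7, N3, N8 and C9, make up the ring in which the bonds change at the saddle point of this reaction: `CC(=O)[CH:5]=[N+:7]=[N-:3].C[N:8]=[CH2:9]>>CC(=O)[C@H:5]1[N:7]=[N:3][N:8](C)[CH2:9]1`.

As drawn, from left to right, this step is a 1,3-dipolar cycloaddition of a diazo compound to an imine.

What does each molecule bring to those atoms? The diazo compound `CC(=O)[CH:5]=[N+:7]=[N-:3]` brings a chain of three atoms: C5, N7 and N3. C5 carries one hydrogen and an acetyl group, with the carbonyl carbon bonded directly to C5, and a double bond joins C5 to N7. N7 bears the formal positive charge. Another double bond joins it to N3, the terminal nitrogen, which bears the formal negative charge. The imine `[CH2:9]=[N:8]C` brings two atoms, joined by a double bond and free of formal charge: N8, which carries a methyl group, and C9, a methylene end with two hydrogens.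

Which bonds change? Two bonds form in the same step. C5-C9 joins the substituted carbon of the diazo compound to the methylene carbon of the imine, and N3-N8 joins the terminal nitrogen to the imine nitrogen. C5-N7 drops to a single bond, and C9-N8 drops to a single bond. N7-N3 is drawn as a double bond on both sides of the arrow. No bond breaks as drawn, and no atom leaves. The acetyl group and the methyl group on N8 have no bond on the list of changes.

What is new in the product? In `CC(=O)[C@@H:5]1[CH2:9][N:8](C)[N:3]=[N:7]1` a five-membered ring has closed, with no formal charge left on N7 or N3. C5 now bears four different substituents: the acetyl group, a hydrogen, N7 and C9. N8 bears its methyl group and two ring bonds.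

B3LYP-D3(BJ)/def2-SVP for energies, geometries and harmonic frequencies alike, ideal gases at 298.15 K and 1 atm each; in this class two molecules meet at the saddle point, and barriers count from the separated molecules.

From electronic to Gibbs free energy a barrier adds three changes: zero-point energy, thermal enthalpy, and entropy times minus the temperature.

19.8 kcal/mol in electronic energy, 34.1 kcal/mol in free energy: a correction of +14.3 kcal/mol.

By itself the entropy term is +13.4 kcal/mol: two molecules that moved freely are one unit at the saddle point, and that motion is now vibration.

54 reactions of the class are counted: their median correction is +14.7 kcal/mol, and four of five run from +13.8 kcal/mol to +15.8 kcal/mol; here it lies inside that range.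

Adding 14.7 kcal/mol to the electronic barrier of each of these reactions gave the one in free energy to within 1.1 kcal/mol in at least four cases in five: the margin to keep.

Here: 34.5 kcal/mol by the sum, 34.1 kcal/mol by the calculation: 0.4 kcal/mol apart, inside the margin.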